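`C/[N+:7]([O-:1])=[CH:8]/c1ccc(F)cc1.C[C:3](C)=[S:6]`

Let us start at the board with what sits on the reacting atoms. N7 carries a methyl group and the oxygen O1; N7 bears the formal positive charge and O1 the formal negative one. N7 is double-bonded to C8, and C8 carries one hydrogen and a fluorophenyl ring, with the fluorine opposite the point of attachment. In the other partner, C3 carries two methyl groups and is double-bonded to the sulfur S6. The whole reaction as drawn is `C/[N+:7]([O-:1])=[CH:8]/c1ccc(F)cc1.C[C:3](C)=[S:6]>>C[N:7]1[O:1][C:3](C)(C)[S:6][C@H:8]1c1ccc(F)cc1`. As drawn, from left to right, this step is a 1,3-dipolar cycloaddition of a nitrone to a thiocarbonyl group.

Now we read the two sides against each other. Two bonds form, C8-S6 and O1-C3. C8-N7 drops to a single bond, and S6-C3 drops to a single bond. The right-hand side is a saturated ring of five atoms, running nitrogen, oxygen, carbon, sulfur, carbon. On that side, C3 keeps both its methyl groups and stands between O1 and S6. C8 keeps its hydrogen and its fluorophenyl ring and stands between S6 and N7, and it is drawn as a stereocentre. The methyl group stays on N7, and the formal charges on N7 and O1 are gone.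

We need two conventions on the board. Energies are given in electronic energy at B3LYP-D3(BJ)/def2-SVP in the gas phase and a barrier is counted from the complex of the two partners, unless something else is named. The bond orders are of Wiberg's kind, in the IAO basis and the charges are IAO charges. The path has a single stage.

We walk along the path from the reactant end, and our eyes stay on the two new bonds, C8-S6 and O1-C3. 24% into the stretch of the path in which the bonds change, the electronic energy at B3LYP-D3(BJ)/def2-SVP in the gas phase stands at 4.5 kcal/mol above the complex of the two partners; C8-S6 is 2.81 Å long (bond order 0.09), O1-C3 is 2.35 Å long (0.15).

Where does the transition state lie? The transition state is reached at 52% of the stretch of the path in which the bonds change. How far have the bond changes come there? Judged by how far the bond changes have come, the transition state is early. At that saddle point we turn back to the same two atom pairs, C8 with S6 and O1 with C3: 52% into the stretch of the path in which the bonds change, the electronic energy at B3LYP-D3(BJ)/def2-SVP in the gas phase stands at 7.6 kcal/mol above the complex of the two partners; C8-S6 is 2.55 Å long (bond order 0.30), O1-C3 is 1.95 Å long (0.43). From the point at 52% of that stretch the energy has 18.1 kcal/mol yet to fall to the minimum at the product end of the path. The calculation gives a -10.5 kcal/mol reaction energy between the minima at the two ends of the path, in electronic energy at B3LYP-D3(BJ)/def2-SVP in the gas phase.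

How high is the barrier of this step? We have a barrier of 7.6 kcal/mol above the complex of the two partners, in electronic energy at B3LYP-D3(BJ)/def2-SVP in the gas phase. Beside it stands a barrier of 8.9 kcal/mol above the complex of the two partners, in electronic energy at ωB97M-V/def2-TZVP//B3LYP-D3(BJ)/def2-SVP in the gas phase.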